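`FC(F)(F)c1ccc([N:9]=[N+:2]=[N-:7])cc1.C[C:1]#[C:3]Br`

The bonds to be made are N9-C3 and N7-C1, and as drawn no bond has to break: in `FC(F)(F)c1ccc([N:9]=[N+:2]=[N-:7])cc1.C[C:1]#[C:3]Br>>C[c:1]1[n:7][n:2][n:9](-c2ccc(C(F)(F)F)cc2)[c:3]1Br` the two new bonds join the two ends of the azide chain to the two carbon atoms of the alkyne. N2-N7, drawn as a double bond in the azide, and C3-C1, drawn as a triple bond in the alkyne, both end up as bonds of the new ring. One reactant, `FC(F)(F)c1ccc([N:9]=[N+:2]=[N-:7])cc1`, is an aryl azide. Its three nitrogen atoms form the chain N9, N2, N7, in which N2 carries a formal positive charge and N7 a formal negative charge. N9 is bonded to a benzene ring, and the trifluoromethyl group stands on that ring para to N9. The other reactant, `C[C:1]#[C:3]Br`, is a bromoalkyne: C1 carries a methyl group, C3 carries a bromine atom, and neither alkyne carbon carries a hydrogen atom. The product is a triazole, a five-membered ring of three nitrogen atoms and two carbon atoms. Its structure is `C[c:1]1[n:7][n:2][n:9](-c2ccc(C(F)(F)F)cc2)[c:3]1Br`. Going round the ring, the atoms stand in the sequence C1, N7, N2, N9, C3. Each group stays on the atom that carried it in the reactants: the methyl group on C1, the bromine atom on C3 and the aryl ring on N9. The aryl ring and the bromine atom therefore stand on neighbouring ring atoms, and the methyl group stands on the ring carbon next to the one with bromine. N2 and N7 carry no substituent. The trifluoromethyl group remains para on the benzene ring, now to the ring nitrogen N9.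

For this reaction's class there is a card, counted over 56 reactions that we computed ourselves; as drawn, each is a 1,3-dipolar cycloaddition of an azide to an alkyne, and each has a path that joins its two ends; all of them pair an azide with an internal alkyne or ethyne. Energies are electronic energies at ωB97M-V/def2-TZVP//B3LYP-D3(BJ)/def2-SVP in the gas phase; a barrier counts from the separated molecules. From 15.1 kcal/mol to 21.6 kcal/mol run the middle eight tenths of the card's barriers; the median of all is 20.0 kcal/mol. The card's test on itself: each member is left out in turn and given the median of the others; the mean absolute error is 2.0 kcal/mol, and 75% of the estimates lie within two kcal/mol. For this reaction the estimate, the median of the other members, is 19.9 kcal/mol. Computed for this reaction itself, the barrier is 21.4 kcal/mol. That lies inside the span of the card's middle eight tenths. The estimate came out 1.5 kcal/mol too low, a miss about as large as the card's mean error of 2.0 kcal/mol. At the saddle point, N9-C3 measures 2.15 Å to 2.30 Å in eight of ten of the card's reactions, 2.23 Å by the card's estimate and 2.27 Å in the calculation; N7-C1 measures 2.12 Å to 2.25 Å in eight of ten of the card's reactions, 2.16 Å by the card's estimate and 2.15 Å in the calculation. The saddle point is early, judged by how far the bond changes have come.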